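Question: for the step `CC[N:6]=[N+:7]=[N-:4].COC(OC)[C:5]#[CH:3]>>CC[n:6]1[n:7][n:4][c:5](C(OC)OC)[cH:3]1`, what are the barrier, the lengths of the two forming bonds at the transition state, and the position of that transition state on the path?

The forecaster reasoned that the two new bonds would close the ring in a single transition state. The step drawn here, read from left to right, is a 1,3-dipolar cycloaddition of an azide to an alkyne. Partner A is `CC[N:6]=[N+:7]=[N-:4]`, which bears N4, N6 and N7, and partner B is `[CH:3]#[C:5]C(OC)OC`, which bears C3 and C5.

The structures can be read directly. In the azide the chain runs from N6, which bears the ethyl group, through N7 to the terminal N4. In the alkyne, C3 carries the terminal hydrogen and C5 carries the dimethoxymethyl group. The new bonds are N6-C3 and N4-C5, so the ring runs N6, N7, N4, C5, C3, and the ethyl group stays on N6. No bond is drawn as breaking.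

The forecaster reasoned that the dimethoxymethyl group on C5 would be weakly electron withdrawing through its two oxygens. It thought this would polarize the alkyne and make C3 the more electrophilic end. The forecaster judged that N6 would carry the larger share of the nucleophilic character. It also judged that N4 would be the more electrophilic end of the azide. The forecaster concluded that N6 with C3 would be the matched pairing. N6-C3 was therefore expected to be the shorter of the two forming bonds, with only a small difference between them.

For the barrier, the forecaster reasoned that the step would be slow because neither molecule would be strongly activated and the azide would have to bend. It judged that the ethyl group would be innocent and that the dimethoxymethyl group would be only mildly activating. For the position, the forecaster assumed that the transition state would stand roughly midway along the coordinate. It expected a central transition state, neither early nor late.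

Now the calculation. The path has a single stage, and the saddle point on it has a single imaginary frequency of 414i cm-1. Take the forming bonds one at a time. The optimised structure has an N6-C3 distance of 2.17 Å at the transition state. The forecast of 2.15 Å for N6-C3 came out 0.02 Å too short, which counts as a hit. At the other end of the new ring, the saddle point shows an N4-C5 distance of 2.20 Å. The forecast of 2.30 Å for N4-C5 came out 0.10 Å too long, which counts as a hit. For comparison, the finished ring has an N6-C3 distance of 1.36 Å at the product end of the path and an N4-C5 distance of 1.36 Å.

Lengths alone leave open how much bonding exists at the saddle point, so bond orders come next. The charges are IAO charges and the bond orders are of Wiberg's kind, in the IAO basis, at B3LYP-D3(BJ)/def2-SVP. The calculation assigns N6-C3 with a bond order of 0.29 at the transition state and N4-C5 with a bond order of 0.28. Within the azide chain and the alkyne, the same structure has N6-N7 with a bond order of 1.46, N7-N4 with a bond order of 2.13 and C3-C5 with a bond order of 2.55.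

How much of the change in the new bonds is complete at this point? N6-C3 has made 22% of its change in bond order, and N4-C5 has made 21% of its change in bond order. On average the two forming bonds stand at 21% of their change in bond order. The blind forecast that the transition state would be central does not hold: this is an early transition state.

Charge is the next thing to inspect, with each atom read at both points of the path. The terminal nitrogen of the ethyl-bearing end, N6, has a charge of -0.29 e on N6 at the reactant end of the path and a charge of -0.20 e on N6 at the transition state. At the opposite end of the azide, the calculation has a charge of -0.21 e on N4 at the reactant end of the path and a charge of -0.16 e on N4 at the transition state. Between the two molecules, partner A has given up 0.03 e of charge at the transition state, and partner B has taken up 0.03 e of charge at the transition state.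

The energy comes last, beginning with the convention behind it. The setting, unless another is named: electronic energy, ωB97M-V/def2-TZVP//B3LYP-D3(BJ)/def2-SVP, the gas phase, with a barrier measured from the complex of the two partners. The cost of reshaping each molecule is the first term to consider. The electronic distortion energy of partner B at B3LYP-D3(BJ)/def2-SVP in the gas phase, 7.4 kcal/mol, is smaller than that of partner A, 17.7 kcal/mol. Set against that cost stands an electronic interaction energy of -12.1 kcal/mol between the two distorted partners at the transition state at B3LYP-D3(BJ)/def2-SVP in the gas phase. The 17.7 kcal/mol of electronic energy to distort partner A, the 7.4 kcal/mol of electronic energy to distort partner B and the electronic interaction energy of -12.1 kcal/mol between them add up to the barrier of 13.0 kcal/mol in electronic energy above the separated molecules at B3LYP-D3(BJ)/def2-SVP in the gas phase.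

Beyond the saddle point, the closing of the ring comes with a reaction energy of -72.9 kcal/mol between the minima at the two ends of the path, in electronic energy at ωB97M-V/def2-TZVP//B3LYP-D3(BJ)/def2-SVP in the gas phase. That leaves the height of the climb from the complex, the quantity the question asked for at the start. The calculation arrives at a barrier that comes to 21.6 kcal/mol above the complex of the two partners, in electronic energy at ωB97M-V/def2-TZVP//B3LYP-D3(BJ)/def2-SVP in the gas phase. The blind forecast of 26.0 kcal/mol for the barrier in electronic energy above the complex of the two partners at ωB97M-V/def2-TZVP//B3LYP-D3(BJ)/def2-SVP in the gas phase came out 4.4 kcal/mol too high.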